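At the reactant end of the path, before any bond has started to change, two separate molecules sit side by side: `CO[B:3](OC)[CH2:2][CH:9]=[CH2:5]` and formaldehyde, `[CH2:7]=[O:8]`. From there the whole step runs `CO[B:3](OC)[CH2:2][CH:9]=[CH2:5].[CH2:7]=[O:8]>>CO[B:3](OC)[O:8][CH2:7][CH2:5][CH:9]=[CH2:2]`. As drawn, from left to right, this step is an allylboration of an aldehyde.

I start by going through the boron partner atom by atom. Boron B3 carries three substituents: two methoxy groups and a chain of three carbons. The chain is attached through C2, a methylene carbon with two hydrogens. C2 is bonded to C9, which carries one hydrogen, and C9 is joined by a double bond to C5, a methylene end with two hydrogens. No alkyl group or other substituent sits on C2, C9 or C5; the chain carries hydrogens alone. The other partner is just as plain. C7 bears two hydrogens and is double-bonded to O8, and O8 bears nothing else.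

Now the changes between the two ends. Two new bonds form: C5-C7 joins the terminal carbon of the chain to the aldehyde carbon, and B3-O8 joins boron to the oxygen. One bond breaks: C2-B3, so the chain comes off boron at the carbon where it was attached. Three further bonds change their order. C9-C2 rises to a double bond, C5-C9 drops to a single bond, and O8-C7 drops to a single bond.

The product is `CO[B:3](OC)[O:8][CH2:7][CH2:5][CH:9]=[CH2:2]`. Boron B3 now carries three oxygens, the two methoxy groups and O8, and no carbon remains on it. O8 sits on C7, C7 on C5, C5 on C9, and C9 is double-bonded to C2, which has become the methylene end of a chain of four carbons.

Going round the reacting atoms in turn gives B3, C2, C9, C5, C7, O8 and back to B3. Each link in that circuit is one of the six bonds that change in this one step. At the saddle point these reacting atoms form a ring of six atoms, a chair. How far have the bonds that form and break come when the path reaches that point?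

Energies are electronic, at B3LYP-D3(BJ)/def2-SVP in the gas phase, counted from the complex of the two partners; how far a bond has come means the share made of its change in Wiberg bond order between the path's two ends. The barrier comes to 6.5 kcal/mol, the reaction energy to -42.5 kcal/mol. The saddle point has C5-C7 at 2.40 Å (bond order 0.23), B3-O8 at 1.67 Å (bond order 0.54) and C2-B3 at 1.69 Å (bond order 0.76). The 67 steps of its class, computed alike, have a median of 38% for how far the three forming and breaking bonds have come at the saddle point, and eight of ten lie between 29% and 45%; here it is 29% on the mean: this step lies at the lower edge of that span, within a point of its end. Cut in two at their median reaction energy, -36.4 kcal/mol, these steps part so: the more downhill half has its saddle points at a median of 34%, the other half at 43%: in this class the bonds have come less far at the saddle points of the more downhill steps; this step is of the more downhill half. Three classes, computed alike and ordered by their median reaction energies, each with that median and, behind it, the median of how far the bonds have come at its saddle points: this step's class, 67 steps: -36.4 kcal/mol, 38%; a [2+2] cycloaddition of two ketenes to a 4-alkylidene beta-lactone (the diketene type), 251 steps: -30.8 kcal/mol, 33%; a four-electron ring opening of a 1-azetine, 284 steps: -6.2 kcal/mol, 46%. In this step's class the bonds have come within 9 points of the class's median in eight of ten or more of the steps: so much to allow for on a next step of the class; less far the more downhill that next step is.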